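Which bonds are made and broken, and between which labelled atoms, in the step `CNC(=O)[C@H]1C[C@H:7]2[CH:5]=[CH:2][C@@H:9]1[C:3](=O)[O:1]2>>O=[C:3]=[O:1].CNC(=O)[C@H]1C[CH:7]=[CH:5][CH:2]=[CH:9]1`?

C9-C3 and C7-O1 break, and no pair of atoms that stands unbonded in the reactant is bonded in a product. The step drawn here, read from left to right, is a retro-Diels-Alder loss of carbon dioxide from the bicyclic adduct of a 2-pyrone and an alkene. The reactant `CNC(=O)[C@H]1C[C@H:7]2[CH:5]=[CH:2][C@@H:9]1[C:3](=O)[O:1]2` is built on a six-membered carbocycle: C7, C5, C2, C9, a carbon bearing the methylamide group, and a methylene carbon. The ring double bond joins C5 and C2. C7 and C9 are bridgeheads with one hydrogen each; C7 is bonded to the methylene carbon, and C9 to the carbon bearing the amide. A lactone bridge spans the two bridgeheads: C9 holds the carbonyl carbon C3, and C7 holds the ring oxygen O1, which is bonded to C3. Two molecules stand on the product side. `O=[C:3]=[O:1]` is carbon dioxide, built from C3, O1 and the carbonyl oxygen of the lactone; O1-C3 rises to a double bond. `CNC(=O)[C@@H]1[CH:9]=[CH:2][CH:5]=[CH:7]C1` is a cyclohexadiene with the methylamide group on the ring carbon bonded to C9. C5-C7 and C9-C2 rise to double bonds, and C2-C5 drops to a single bond. C7 and C9, drawn as stereocentres in the reactant, are alkene carbons in the diene.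

A reaction energy is the difference between the separate, relaxed molecules of the two sides; the geometries come from B3LYP-D3(BJ)/def2-SVP and stay the same at both levels; electronic energies in the gas phase are used throughout. The reaction energy of this step is -3.9 kcal/mol at B3LYP-D3(BJ)/def2-SVP, -2.7 kcal/mol at ωB97M-V/def2-TZVP, a shift of +1.2 kcal/mol. Within the class, over 384 counted steps, the median shift is +1.5 kcal/mol, with eight of ten between +0.7 kcal/mol and +2.7 kcal/mol; this step is among those counted and lies inside that span. On a further step of the class, the estimate of the reaction energy at ωB97M-V/def2-TZVP is the value at B3LYP-D3(BJ)/def2-SVP plus 1.5 kcal/mol, give or take 1.2 kcal/mol, as far as that span reaches from the median; the margin tells how well the one level can stand in for the other in this class, not how accurate either is. This step by the rule: -3.9 kcal/mol plus 1.5 kcal/mol comes to -2.4 kcal/mol, where ωB97M-V/def2-TZVP gives -2.7 kcal/mol, 0.3 kcal/mol away, inside the margin.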